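In the ethoxycarbonyl member, `CCOC(=O)[C:8]1=[CH:3][CH:6]=[CH:7][C@:4]1(C)[CH:1]=O`, the five-membered ring holds one quaternary carbon, C4, which bears a methyl group and a formyl group whose carbon is C1. C4 has two ring neighbours: C7, which carries a hydrogen, and C8, which carries the ethoxycarbonyl group. The reaction as drawn is `CCOC(=O)[C:8]1=[CH:3][CH:6]=[CH:7][C@:4]1(C)[CH:1]=O>>CCOC(=O)[C:8]1=[C:4](C)[C@@H:7]([CH:1]=O)[CH:6]=[CH:3]1`. The formyl group moves from C4 to C7: C1-C7 forms and C1-C4 breaks, while the methyl group stays on C4. Around the ring, C4-C8 and C6-C3 rise to a double bond, and C7-C6 and C3-C8 drop to a single bond. The partner member, `C[C@@:4]1([CH:1]=O)[CH:7]=[CH:6][CH:3]=[C:8]1C1CCCC1`, carries a cyclopentyl group on C8 in that position. All other atoms are the same in the two members. The varied group thus sits on an atom next to C4, the carbon that loses its bond to C1.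

The forecaster pictured the formyl carbon bridging C4 and C7 above a somewhat electron-poor ring. It reasoned that anything enriching the ring should ease the shift, and that anything draining the ring should hinder it. A cyclopentyl group, as a mildly electron-releasing alkyl group, should leave the barrier near that of the unsubstituted parent or lower it slightly. The forecaster argued that the ester group should raise the barrier by drawing electron density from the ring right beside C4. The forecaster expected the cyclopentyl member to have the lower barrier by a definite gap.

The level is ωB97M-V/def2-TZVP//B3LYP-D3(BJ)/def2-SVP in the gas phase and the energies are given in electronic energy, unless something else is named; a barrier is counted from the reactant at its lowest located minimum. The blind forecast that the cyclopentyl member would have the lower barrier does not hold: the barrier in electronic energy above the reactant at its lowest located minimum at ωB97M-V/def2-TZVP//B3LYP-D3(BJ)/def2-SVP in the gas phase for the ethoxycarbonyl member, 14.6 kcal/mol, is lower than that for the cyclopentyl member, 15.8 kcal/mol. On the size of the gap, the blind forecast of 1.5 kcal/mol for the gap by which the cyclopentyl member would lie below the other, both barriers taken in electronic energy above the reactant at its lowest located minimum at ωB97M-V/def2-TZVP//B3LYP-D3(BJ)/def2-SVP in the gas phase, came out 2.7 kcal/mol too large. From one member to the other, the barrier in electronic energy above the reactant at its lowest located minimum at ωB97M-V/def2-TZVP//B3LYP-D3(BJ)/def2-SVP in the gas phase of the ethoxycarbonyl member lies 1.2 kcal/mol below that of the cyclopentyl member.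

Now the transition states of the two members. By bond order is meant the Wiberg bond order in the IAO basis, at B3LYP-D3(BJ)/def2-SVP. The group that varies stands on C8, next to C4. The bonds to ask about are C1-C4 and then C1-C7. Bond by bond, the two members are about the same in the mean share of their change in bond order that the two forming and breaking bonds have made, the share of its change in bond order that C1-C7 has made and the share of its change in bond order that C1-C4 has made, all at the transition state. Within the cyclopentyl member, at the transition state of the cyclopentyl member, C1-C4 and C1-C7 are about equally far along. On the position along the path, the transition state is central in both members. A further question is how evenly the bonds change, and here the synchronicity at the transition state of the cyclopentyl member, 0.98, is larger than that at the transition state of the ethoxycarbonyl member, 0.89. At the end of the step, the reaction energy in electronic energy between the separate, relaxed molecules of the two sides at ωB97M-V/def2-TZVP//B3LYP-D3(BJ)/def2-SVP in the gas phase for the cyclopentyl member, -0.1 kcal/mol, and that for the ethoxycarbonyl member, -0.1 kcal/mol, are about the same. A second pair of barriers completes the comparison: the barrier in electronic energy above the reactant at its lowest located minimum at B3LYP-D3(BJ)/def2-SVP in the gas phase for the cyclopentyl member, 15.0 kcal/mol, and that for the ethoxycarbonyl member, 14.1 kcal/mol, are about the same.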